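Let us put the step on the board and take our time with it: `CO[C:5](=O)[CH-:1]S(C)(=O)=O.F[C:6](=[CH2:9])[CH:8]=[O:7]>>CO[C:5](=O)[C@@H:1](S(C)(=O)=O)[CH2:9]/[C:6](F)=[CH:8]/[O-:7]`.

The forecaster pictured a carbanion at C1 with an ester group on one side and a methylsulfonyl group on the other. Before we follow that thought, we read what is drawn. As drawn, from left to right, this step is a conjugate addition to an unsaturated carbonyl compound. Partner A is `CO[C:5](=O)[CH-:1]S(C)(=O)=O`, which bears C1 and C5, and partner B is `[CH2:9]=[C:6](F)[CH:8]=[O:7]`, which bears C6, O7, C8 and C9.

In partner A, C1 carries the formal negative charge and one hydrogen, and it is bonded to the ester carbon C5 and to sulfur. C5 bears the carbonyl oxygen and the methoxy group, and the sulfur bears two oxygens and a methyl group. In partner B, C6 bears the fluorine, is double-bonded to the methylene carbon C9 and is singly bonded to the aldehyde carbon C8. C8 is double-bonded to O7. One bond forms, C1-C9, and none breaks. As drawn, C9-C6 drops to a single bond, C6-C8 rises to a double bond and C8-O7 drops to a single bond. The negative charge of the drawn product stands on O7.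

What should such a pair do? The forecaster reasoned that the anion would be heavily stabilized and moderate in its reactivity. It thought that C9 would be a small and reactive end, made more electrophilic by the aldehyde and by the pull of the fluorine on C6. The forecaster assumed that the addition would be exothermic but not strongly so, since a well-stabilized carbanion would be traded for an enolate. From that the forecaster expected a transition state of central character. The forecaster judged the forming C1-C9 distance from the softness of the electrophile and the delocalized nucleophile. The forecaster argued that the doubly stabilized anion would cost something to localize. It reasoned that the fluorinated aldehyde would be an excellent acceptor. Those two considerations should give the figure for the barrier.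

Now we turn to the optimised transition state, and to the one bond that forms. There the calculation has a C1-C9 distance of 2.24 Å at the transition state. The forecast of 2.20 Å for C1-C9 is 0.04 Å shorter than the calculated value and counts as a hit. The other end of the path shows a C1-C9 distance of 1.55 Å at the product end of the path.

A distance covers one pair of atoms, and we want to look along the whole chain. We name our measure before we use it: charges are IAO charges and bond orders are Wiberg bond orders in the IAO basis, at B3LYP-D3(BJ)/ma-def2-SVP (with p functions on hydrogen). The new link shows a C1-C9 bond order of 0.35 at the transition state, and C1-C9 has made 36% of its change in bond order. Along partner B we read a C9-C6 bond order of 1.48, a C6-C8 bond order of 1.25 and a C8-O7 bond order of 1.61. In partner A the optimised structure has a C5-C1 bond order of 1.16. The blind forecast that the transition state would be central does not hold: this is an early transition state.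

Where does the charge go? The anionic carbon starts with -0.71 e on C1 at the reactant end of the path and arrives at -0.56 e on C1 at the transition state. Its target starts with -0.27 e on C9 at the reactant end of the path and arrives at -0.22 e on C9 at the transition state. Counted by partner, partner A has given up 0.37 e of charge at the transition state, and partner B has taken up 0.37 e of charge at the transition state.

Which frontier pairing is open to these two? Partner A has the HOMO of partner A at -5.7 eV at B3LYP-D3(BJ)/ma-def2-SVP (with p functions on hydrogen) and the LUMO of partner A at 0.3 eV at B3LYP-D3(BJ)/ma-def2-SVP (with p functions on hydrogen). Partner B has the HOMO of partner B at -8.0 eV at B3LYP-D3(BJ)/ma-def2-SVP (with p functions on hydrogen) and the LUMO of partner B at -2.5 eV at B3LYP-D3(BJ)/ma-def2-SVP (with p functions on hydrogen). Across the pair, the gap from the HOMO of partner B to the LUMO of partner A at B3LYP-D3(BJ)/ma-def2-SVP (with p functions on hydrogen), 8.2 eV, is larger than the gap from the HOMO of partner A to the LUMO of partner B at B3LYP-D3(BJ)/ma-def2-SVP (with p functions on hydrogen), 3.2 eV.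

We can now turn to energies, and the convention comes first: barriers are counted from the complex of the two partners; unless something else is named they are given in electronic energy, in a conductor-like polarizable continuum model of dimethyl sulfoxide, at ωB97X-D/def2-TZVP//B3LYP-D3(BJ)/ma-def2-SVP (with p functions on hydrogen); the geometries were optimised in that medium too. What does each partner pay to take up its shape at the saddle point? The electronic distortion energy of partner A at B3LYP-D3(BJ)/ma-def2-SVP (with p functions on hydrogen) in a conductor-like polarizable continuum model of dimethyl sulfoxide, 3.3 kcal/mol, is smaller than that of partner B, 6.8 kcal/mol. Against those costs stands an electronic interaction energy of -10.2 kcal/mol between the two distorted partners at the transition state at B3LYP-D3(BJ)/ma-def2-SVP (with p functions on hydrogen) in a conductor-like polarizable continuum model of dimethyl sulfoxide. Taking the path from end to end, the calculation reports a reaction energy of -9.9 kcal/mol in electronic energy between the minima at the two ends of the path at ωB97X-D/def2-TZVP//B3LYP-D3(BJ)/ma-def2-SVP (with p functions on hydrogen) in a conductor-like polarizable continuum model of dimethyl sulfoxide. Last comes the height of the saddle point, and here we arrive at a barrier in electronic energy above the complex of the two partners at ωB97X-D/def2-TZVP//B3LYP-D3(BJ)/ma-def2-SVP (with p functions on hydrogen) in a conductor-like polarizable continuum model of dimethyl sulfoxide that comes to 11.4 kcal/mol. The blind forecast of 8.0 kcal/mol for the barrier in electronic energy above the complex of the two partners at ωB97X-D/def2-TZVP//B3LYP-D3(BJ)/ma-def2-SVP (with p functions on hydrogen) in a conductor-like polarizable continuum model of dimethyl sulfoxide lies 3.4 kcal/mol under the calculated value.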